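`CS[C:5](=[S:6])[O:9][C@@:3]1(C(=O)N(C)C)CC[CH2:7]1`

H7-S6 forms, and H7-C7 and C3-O9 break, in the reaction `CS[C:5](=[S:6])[O:9][C@@:3]1(C(=O)N(C)C)CC[CH2:7]1>>CS[C:5]([SH:6])=[O:9].CN(C)C(=O)[C:3]1=[CH:7]CC1`. The step drawn here, read from left to right, is a Chugaev elimination. On the left stands one molecule, a cyclobutane in which the ring carbon C3 carries two substituents: a dimethylamide group, attached through its carbonyl carbon, and the oxygen O9. O9 links C3 to C5, a carbon with a methylsulfanyl group and a double bond to the sulfur S6. The ring neighbour C7 is a methylene carbon bonded to C3, and H7 is one of its two hydrogens. On the right stand two molecules. One is a cyclobutene with the dimethylamide group on the alkene carbon C3 and one hydrogen on the alkene carbon C7. The other is an acyclic molecule with C5 at its centre, bonded to the methylsulfanyl group, to O9 by a double bond and to S6, which bears the former H7. H7 passes to S6, and O9 leaves with C5. C7-C3 rises to a double bond, O9-C5 rises to a double bond, and C5-S6 drops to a single bond. The energies are electronic, in the gas phase; only the level of the energy changes: the geometries are those of B3LYP-D3(BJ)/def2-SVP; reaction energies are differences between the separate, relaxed molecules of the two sides. The reaction energy of this step is 15.9 kcal/mol at M06-2X/def2-TZVP, 15.0 kcal/mol at ωB97M-V/def2-TZVP, a shift of -0.9 kcal/mol. Within the class, over 148 counted steps, the shift has a median of -0.8 kcal/mol, eight of ten from -1.5 kcal/mol to -0.3 kcal/mol; among those counted, this step lies inside that span. Given a further step of the class, the reaction energy at ωB97M-V/def2-TZVP is estimated as the one at M06-2X/def2-TZVP less 0.8 kcal/mol, give or take 0.7 kcal/mol (how far the span above reaches from its median); that margin is on the change of level alone. For this step the rule yields 15.9 kcal/mol less 0.8 kcal/mol, that is 15.1 kcal/mol, against 15.0 kcal/mol at ωB97M-V/def2-TZVP; 0.1 kcal/mol apart, inside the margin.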